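`c1ccc([N+:8](=[CH2:1])[O-:4])cc1.COC(=O)C[C:3]#[CH:5]`

Student: I changed the group on C3 of the alkyne. What does that do to this ring closure?

Tutor: How far does a change on C3, an atom that gains a bond, reach into the barrier and the transition state? Start from the drawings. The (methoxycarbonyl)methyl member is `c1ccc([N+:8](=[CH2:1])[O-:4])cc1.COC(=O)C[C:3]#[CH:5]>>COC(=O)C[C:3]1=[CH:5][O:4][N:8](c2ccccc2)[CH2:1]1`, and the 3-fluorophenyl member is `c1ccc([N+:8](=[CH2:1])[O-:4])cc1.Fc1cccc([C:3]#[CH:5])c1>>Fc1cccc([C:3]2=[CH:5][O:4][N:8](c3ccccc3)[CH2:1]2)c1`. In each, C1-C3 forms and O4-C5 forms in the same step, closing a ring of five atoms. C1-N8 drops to a single bond, and C3-C5, drawn triple in the alkyne, is drawn double in the ring. The partner with the phenyl ring on N8 is identical in both reactions, and the one difference is the group on C3.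

That leaves three open questions. Does the barrier move, and which way? Does the new bond at C3 stand differently in the two transition states? What happens at C5, the neighbour of C3?

Begin with the barrier. The setting, unless another is named: electronic energy, ωB97M-V/def2-TZVP//B3LYP-D3(BJ)/def2-SVP, the gas phase, with a barrier measured from the separated molecules. For this pair, from the (methoxycarbonyl)methyl member to the 3-fluorophenyl member the barrier in electronic energy above the separated molecules at ωB97M-V/def2-TZVP//B3LYP-D3(BJ)/def2-SVP in the gas phase goes up by 2.2 kcal/mol, from 8.1 kcal/mol to 10.3 kcal/mol.

Now look at each transition state. The charges are IAO charges and the bond orders are of Wiberg's kind, in the IAO basis, at B3LYP-D3(BJ)/def2-SVP. Where on the path do they lie? Here, the transition state is early in both members. The group stands on C3. The next bond to ask about is C1-C3, and then O4-C5 at the other end of the alkyne. Setting the members side by side, the two members are about the same in the share of its change in bond order that C1-C3 has made, the share of its change in bond order that O4-C5 has made, the charge on C1, the charge on O4 and the charge on C3, all at the transition state. Taking the two new bonds against each other, at the transition state of the 3-fluorophenyl member, O4-C5 and C1-C3 are about equally far along.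

C5 is the reacting atom still to compare. The optimised structures show C5 with a charge of -0.15 e at the transition state of the (methoxycarbonyl)methyl member, beside C5 with a charge of -0.13 e at the transition state of the 3-fluorophenyl member.

And where does the step end? For the two ring products, the reaction energy in electronic energy between the separate, relaxed molecules of the two sides at ωB97M-V/def2-TZVP//B3LYP-D3(BJ)/def2-SVP in the gas phase for the (methoxycarbonyl)methyl member, -54.2 kcal/mol, and that for the 3-fluorophenyl member, -53.4 kcal/mol, are about the same.

Last of all, the barrier in electronic energy above the separated molecules at B3LYP-D3(BJ)/def2-SVP in the gas phase for the 3-fluorophenyl member, 5.7 kcal/mol, is higher than that for the (methoxycarbonyl)methyl member, 2.4 kcal/mol.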